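What would somebody say who sees only the drawn ring? The forecaster thought at once of a ring that opens in a single cyclic shift of six electrons. The reactant `F[C:2]1=[CH:3][CH2:5][N:6]=[N:8][CH2:4]1` is a six-membered ring with an azo unit, N6 and N8, set between two methylene carbons, C5 and C4. The fluorine stands on C2, which is joined to C4 and to C3. On the way to `F[C:2]([CH:3]=[CH2:5])=[CH2:4]` and `[N:6]#[N:8]`, C5-N6 breaks and C4-N8 breaks.

What has to be known about the driving force? The forecaster reasoned that dinitrogen is an extremely stable fragment and that the diene gains conjugation. The release of energy was therefore expected to be very large. From that the forecaster inferred an early transition state, and it reasoned that the two breaking bonds would be stretched while remaining short of full separation.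

What about the fluorine? The forecaster argued that its inductive pull and the developing double bond next to it would make the C4 side let go more readily. It therefore guessed a greater length for C4-N8 than for C5-N6 at the transition state.

And the height of the climb? The forecaster reasoned that the departing nitrogen molecule and the weak carbon-nitrogen bonds should put this barrier below those of all-carbon rings that open in the same way. It thought that loss of dinitrogen under mild heating would still call for a barrier of its own.

Now the geometry, one bond at a time. Where does C5-N6 begin? The optimised structure has a C5-N6 distance of 1.50 Å at the reactant end of the path. At the saddle point the calculation finds a C5-N6 distance of 1.78 Å at the transition state. For this bond, the forecast of 2.12 Å for C5-N6 was 0.34 Å too long.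

The other bond needs the same two points. It starts from a C4-N8 distance of 1.51 Å at the reactant end of the path, and the saddle point shows a C4-N8 distance of 1.87 Å at the transition state. The forecast of 2.20 Å for C4-N8 was 0.33 Å too long. Set side by side, C4-N8 at the transition state, 1.87 Å, is longer than C5-N6, 1.78 Å.

A length alone does not say how much bonding remains, and a second measure is needed. A word on conventions: charges are IAO charges and bond orders are Wiberg bond orders in the IAO basis, at B3LYP-D3(BJ)/def2-SVP. By this measure C5-N6 has made 35% of its change in bond order at the transition state, and C4-N8 has made 40% of its change in bond order. For the pair, the two breaking bonds have made 38% of their change in bond order on average. As to where the saddle point lies on the path, the blind forecast that the transition state would be early holds: the saddle point is early.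

Does the motion across the saddle point involve both bonds? The structure has a single imaginary frequency of 533i cm-1, and of the stretching of the two breaking bonds in the imaginary mode, C4-N8 makes up 52%.

What remains is the energy, and it must be clear what is counted. Throughout, energies are given in electronic energy at ωB97X-D/def2-TZVP//B3LYP-D3(BJ)/def2-SVP in the gas phase, unless something else is named, and a barrier is counted from the reactant at its lowest located minimum. How much does the opening release? The computed result is a reaction energy in electronic energy between the separate, relaxed molecules of the two sides at ωB97X-D/def2-TZVP//B3LYP-D3(BJ)/def2-SVP in the gas phase that comes to -37.6 kcal/mol. How high is the climb? The opening of the ring has a barrier of 13.1 kcal/mol in electronic energy above the reactant at its lowest located minimum at ωB97X-D/def2-TZVP//B3LYP-D3(BJ)/def2-SVP in the gas phase. On that height, the blind forecast of 31.0 kcal/mol for the barrier in electronic energy above the reactant at its lowest located minimum at ωB97X-D/def2-TZVP//B3LYP-D3(BJ)/def2-SVP in the gas phase was 17.9 kcal/mol too high.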